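`CC[C:9]#[N+:8][CH-:4]/[C:1](C)=[N:7]/c1cccc(C#N)c1`

Note to self: the bond to make is C9-N7, no bond has to break outright, and the drawn reaction is `CC[C:9]#[N+:8][CH-:4]/[C:1](C)=[N:7]/c1cccc(C#N)c1>>CC[c:9]1[n:8][cH:4][c:1](C)[n:7]1-c1cccc(C#N)c1`. As drawn, from left to right, this step is a ring closure of a C-imidoyl nitrile ylide to an imidazole. Start with the reactant, one open chain that carries both formal charges. C9 stands at one end of the chain: it bears an ethyl group and is triple-bonded to N8, the atom with the formal plus charge. N8 is singly bonded to C4, a carbon with one hydrogen and the formal minus charge. C4 is singly bonded to C1, which bears a methyl group and is double-bonded to N7. N7, the nitrogen of the imidoyl part, stands at the other end of the chain and bears a phenyl ring with a cyano group at its meta position. Now the change. C9-N7 forms between the two chain ends, and this new bond makes the five-membered ring of the imidazole. In a drawing of that ring with localised bonds, C9-N8 is a double bond where the reactant has a triple bond. C4-C1 rises to a double bond. C1-N7 drops to a single bond. Both formal charges are gone: N7 now bears C9, C1 and the aryl group, and N8 has its two ring neighbours and no substituent. The two barriers told here count from the reactant at its lowest located minimum; in this class one molecule passes through the saddle point; all at B3LYP-D3(BJ)/def2-SVP, geometries and harmonic frequencies too, as an ideal gas at 298.15 K and 1 atm. From electronic to Gibbs free energy a barrier adds three changes: zero-point energy, thermal enthalpy, and entropy times minus the temperature. A barrier of 2.4 kcal/mol in free energy stands beside this step's electronic barrier of 1.1 kcal/mol: the correction is +1.3 kcal/mol. One molecule keeps its translation and nearly all its rotation: the entropy term alone comes to +2.0 kcal/mol. The corrections of 77 counted steps of the class have a median of +0.6 kcal/mol; four fifths lie from +0.1 kcal/mol to +1.2 kcal/mol; the step told here lies over that range. A margin of 0.6 kcal/mol around the electronic barrier plus 0.6 kcal/mol took in at least four in five of these steps: keep it for a further step. Checked on this step itself: 1.7 kcal/mol from the rule, 2.4 kcal/mol from the calculation, a distance of 0.7 kcal/mol, outside the margin.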